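The reacting atoms carry labels in the drawing: `CO[C:1](=[O:3])[N-:2][N+:6]#[C:8]C[Si](C)(C)C>>CO[c:1]1[o:3][c:8](C[Si](C)(C)C)[n:6][n:2]1`. On the left, C1 carries a methoxy group and a doubly bonded oxygen, O3, and it is joined to N2, which bears the formal negative charge. N2 is joined to N6, which bears the formal positive charge, and N6 is triply bonded to C8. C8 carries a trimethylsilylmethyl group, whose methylene carbon stands between C8 and the silicon. The right-hand side is a five-membered ring with two nitrogens, one oxygen and two carbons, and it holds no formal charges. The methoxy group and the silicon-bearing group sit on the two ring carbons.

As drawn, from left to right, this step is a ring closure of an N-acyl nitrile imine to a 1,3,4-oxadiazole. The ring closes through the carbonyl oxygen of the alkoxycarbonyl group on nitrogen, not through that group's alkoxy oxygen.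

The new bond in the drawing is C8-O3, and the drawing breaks no bond. C8 has two neighbours on the left, N6 and the methylene carbon, and three on the right, with O3 added. O3 has one neighbour on the left and two on the right, C1 and C8. C1-O3 is a double bond on the left and a ring bond on the right. C8-N6 is a triple bond on the left and a ring bond on the right, and N2-C1, a single bond on the left, is a ring bond on the right too.

Two conventions come in here. Barriers are counted from the minimum at the reactant end of the path; unless something else is named they are given in electronic energy, in the gas phase, at B3LYP-D3(BJ)/def2-SVP. By bond order is meant the Wiberg bond order in the IAO basis, by charge the IAO charge.

The bond to watch along the calculated path is C8-O3. The point at 1% of the stretch of the path in which the bonds change has an electronic energy at B3LYP-D3(BJ)/def2-SVP in the gas phase of 7.0 kcal/mol above the minimum at the reactant end of the path, with 2.52 Å for C8-O3 (bond order 0.09).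

Where does the transition state lie on that stretch? 38% of the stretch of the path in which the bonds change lies before the transition state. Early or late is judged here by the bond order: the forming bond has come 23% of its way at the transition state (early under 40%, late over 60%), which makes it early; the place on the way, in per cent of the stretch, is a second measure.

How high is the barrier? The calculation gives a barrier of 9.6 kcal/mol at B3LYP-D3(BJ)/def2-SVP in the gas phase, in electronic energy, above the minimum at the reactant end of the path. Beside it stands a barrier of 6.8 kcal/mol at ωB97M-V/def2-TZVP//B3LYP-D3(BJ)/def2-SVP in the gas phase, in electronic energy, above the minimum at the reactant end of the path. The path has a single stage.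

At what place on the stretch does the change in C8-O3 reach its midpoint? C8-O3 has made half of its change by 62% of the stretch of the path in which the bonds change.

C8-O3 is the bond to read once more. The point at 77% of the stretch of the path in which the bonds change has an electronic energy at B3LYP-D3(BJ)/def2-SVP in the gas phase of 0.2 kcal/mol above the minimum at the reactant end of the path, with 1.70 Å for C8-O3 (bond order 0.72). The path goes on beyond the point at 77% of that stretch: the energy there is still 17.9 kcal/mol above the minimum at the product end of the path. The step has a reaction energy of -17.7 kcal/mol at B3LYP-D3(BJ)/def2-SVP in the gas phase, in electronic energy, between the minima at the two ends of the path. With the geometries unchanged, a better level, ωB97M-V/def2-TZVP, gives this step a reaction energy of -27.0 kcal/mol.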